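The structures as drawn, `COC(=O)C[C:5]#[N+:3][S-:1].O=C[CH:4]=[CH2:6]>>COC(=O)C[C:5]1=[N:3][S:1][C@H:4](C=O)[CH2:6]1`, place a methylene group bearing a methyl ester on C5 and a formyl group on C4. The step drawn here, read from left to right, is a 1,3-dipolar cycloaddition of a nitrile sulfide to an alkene. The left side holds two molecules. One is `COC(=O)C[C:5]#[N+:3][S-:1]`, a chain of C5, N3 and S1 with a triple bond between C5 and N3, a formal positive charge on N3 and a formal negative charge on the terminal S1. The other is `[CH2:6]=[CH:4]C=O`, an unsaturated aldehyde whose double bond C6-C4 ends in a methylene group at C6, while C4 carries one hydrogen beside its formyl group. The right side holds one molecule, `COC(=O)C[C:5]1=[N:3][S:1][C@H:4](C=O)[CH2:6]1`, with a five-membered ring of sulfur, nitrogen and three carbons, and with no formal charges. Two bonds are new on this side: C5-C6 joins the carbon of the former triple bond to the methylene end, and S1-C4 joins the sulfur to the carbon bearing the formyl group. C5-N3 is drawn as a double bond on this side, and C6-C4 drops to a single bond. In the product, C4 is a stereocentre drawn with one configuration, bonded to S1, C6, the formyl carbon and a hydrogen. The geometries come from B3LYP-D3(BJ)/def2-SVP and stay the same at both levels; reaction energies are differences between the separate, relaxed molecules of the two sides; electronic energies in the gas phase are used throughout. For this step the calculation gives a reaction energy of -38.9 kcal/mol at B3LYP/def2-SVP and of -47.0 kcal/mol at B3LYP-D3(BJ)/def2-SVP: a shift of -8.1 kcal/mol. Within the class, over 792 counted steps, the median shift is -10.1 kcal/mol and eight of ten fall between -11.9 kcal/mol and -8.1 kcal/mol; this step is among those counted and lies at the upper end of that span. For a further step in this class, take 10.1 kcal/mol off its reaction energy at B3LYP/def2-SVP to estimate the one at B3LYP-D3(BJ)/def2-SVP, give or take 2.0 kcal/mol, as far as that span reaches from the median; that margin is on the change of level alone. On this step: -38.9 kcal/mol less 10.1 kcal/mol gives -49.0 kcal/mol, against -47.0 kcal/mol at B3LYP-D3(BJ)/def2-SVP; 2.0 kcal/mol apart, inside the margin. On the same geometries the more reliable ωB97M-V/def2-TZVP gives this step a reaction energy of -54.3 kcal/mol.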